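Start with what is drawn. The reactant `COC[C@@H:9]1[CH:6]=[CH:7][CH2:2][S:1]1(=O)=O` is a five-membered ring holding the sulfur atom S1, which carries two oxygens. S1 is bonded to two ring carbons, C9 and C2. C9 is a stereocentre and bears the methoxymethyl side chain; C2 is a plain methylene group. Between them sits the ring double bond C6-C7, so each carbon on sulfur is allylic.

The products are the open-chain diene `[CH2:2]=[CH:7]/[CH:6]=[CH:9]/COC` and sulfur dioxide, `O=[S:1]=O`. To get there, C9-S1 breaks and C2-S1 breaks. C9-C6 rises to a double bond, C7-C2 rises to a double bond, and C6-C7 drops to a single bond. The side chain ends up on the terminus of the diene, across a trans double bond, and the ether oxygen takes no part in any of these changes.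

The saddle point and the minima on both sides were optimised at B3LYP-D3(BJ)/def2-SVP; each other level is a single point on those structures. What a synthetic chemist wants to ask is plain. How high is the barrier for pushing out sulfur dioxide at the level that found the geometries? What does each of the other levels give for the same step? How much does the loss of the gas cost in reaction energy?

A convention comes before any number: barriers are counted from the reactant at its lowest located minimum; unless something else is named they are given in electronic energy, in the gas phase, at B3LYP-D3(BJ)/def2-SVP. For the extrusion itself the calculation finds a barrier in electronic energy above the reactant at its lowest located minimum at B3LYP-D3(BJ)/def2-SVP in the gas phase that comes to 21.1 kcal/mol. With the structures kept, the next entry is a barrier in electronic energy above the reactant at its lowest located minimum at M06-2X/6-31G(d)//B3LYP-D3(BJ)/def2-SVP in the gas phase that comes to 31.3 kcal/mol. The second basis set under this name yields a barrier in electronic energy above the reactant at its lowest located minimum at M06-2X/6-311+G(d,p)//B3LYP-D3(BJ)/def2-SVP in the gas phase that comes to 29.3 kcal/mol. Then comes a barrier in electronic energy above the reactant at its lowest located minimum at PBE0-D3(BJ)/def2-TZVP//B3LYP-D3(BJ)/def2-SVP in the gas phase that comes to 31.9 kcal/mol. Of the remaining pair, one returns a barrier in electronic energy above the reactant at its lowest located minimum at ωB97X-D/def2-TZVP//B3LYP-D3(BJ)/def2-SVP in the gas phase that comes to 33.0 kcal/mol. The other has a barrier in electronic energy above the reactant at its lowest located minimum at ωB97M-V/def2-TZVP//B3LYP-D3(BJ)/def2-SVP in the gas phase that comes to 33.9 kcal/mol.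

Now the cost of the step from ring to diene plus gas. The geometry's own level gives an 8.8 kcal/mol reaction energy in electronic energy between the separate, relaxed molecules of the two sides at B3LYP-D3(BJ)/def2-SVP in the gas phase. In the same order as above, there is a 17.3 kcal/mol reaction energy in electronic energy between the separate, relaxed molecules of the two sides at M06-2X/6-31G(d)//B3LYP-D3(BJ)/def2-SVP in the gas phase. Next stands a 14.8 kcal/mol reaction energy in electronic energy between the separate, relaxed molecules of the two sides at M06-2X/6-311+G(d,p)//B3LYP-D3(BJ)/def2-SVP in the gas phase. After that we have a 23.3 kcal/mol reaction energy in electronic energy between the separate, relaxed molecules of the two sides at PBE0-D3(BJ)/def2-TZVP//B3LYP-D3(BJ)/def2-SVP in the gas phase. The computed value that comes next is a 15.7 kcal/mol reaction energy in electronic energy between the separate, relaxed molecules of the two sides at ωB97X-D/def2-TZVP//B3LYP-D3(BJ)/def2-SVP in the gas phase. This series closes with a 17.3 kcal/mol reaction energy in electronic energy between the separate, relaxed molecules of the two sides at ωB97M-V/def2-TZVP//B3LYP-D3(BJ)/def2-SVP in the gas phase.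

How far does each barrier stand from that of the geometry's own level? Going from B3LYP-D3(BJ)/def2-SVP to M06-2X/6-31G(d)//B3LYP-D3(BJ)/def2-SVP, in electronic energy in the gas phase, raises the barrier, counted from the reactant at its lowest located minimum, by 10.2 kcal/mol. Going from B3LYP-D3(BJ)/def2-SVP to M06-2X/6-311+G(d,p)//B3LYP-D3(BJ)/def2-SVP, in electronic energy in the gas phase, raises the barrier, counted from the reactant at its lowest located minimum, by 8.2 kcal/mol. Going from B3LYP-D3(BJ)/def2-SVP to PBE0-D3(BJ)/def2-TZVP//B3LYP-D3(BJ)/def2-SVP, in electronic energy in the gas phase, raises the barrier, counted from the reactant at its lowest located minimum, by 10.7 kcal/mol. Going from B3LYP-D3(BJ)/def2-SVP to ωB97X-D/def2-TZVP//B3LYP-D3(BJ)/def2-SVP, in electronic energy in the gas phase, raises the barrier, counted from the reactant at its lowest located minimum, by 11.9 kcal/mol. Going from B3LYP-D3(BJ)/def2-SVP to ωB97M-V/def2-TZVP//B3LYP-D3(BJ)/def2-SVP, in electronic energy in the gas phase, raises the barrier, counted from the reactant at its lowest located minimum, by 12.8 kcal/mol.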